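`Clc1ccc([C:5]#[N+:7][S-:4])cc1.c1coc([C:6]#[CH:2])c1>>Clc1ccc(-[c:5]2[n:7][s:4][c:6](-c3ccco3)[cH:2]2)cc1`

`Clc1ccc([C:5]#[N+:7][S-:4])cc1.C[C:6]#[CH:2]>>C[c:6]1[s:4][n:7][c:5](-c2ccc(Cl)cc2)[cH:2]1`

The two reactions drawn here belong to one class: read from left to right, each is a 1,3-dipolar cycloaddition of a nitrile sulfide to an alkyne.

What stays the same in both reactions is the nitrile sulfide `[S-:4][N+:7]#[C:5]c1ccc(Cl)cc1`: in the 2-furyl member and in the methyl member alike, C5 bears a chlorophenyl group with its chlorine para to C5, C5 is triply bonded to N7, and N7 is bonded to S4. As drawn, N7 carries a formal positive charge and S4 a formal negative charge. The partner in each reaction is a terminal alkyne with the triple bond C2-C6, and C2 bears a hydrogen. In the 2-furyl member this alkyne is `[CH:2]#[C:6]c1ccco1`; in the methyl member it is `[CH:2]#[C:6]C`. The bond changes are the same in both reactions: C5-C2 forms and S4-C6 forms, and the drawing shows no bond that breaks. The one group that is changed stands on C6, an atom that receives a new bond, S4-C6. In the 2-furyl member it is a furan ring attached through the carbon next to its oxygen; in the methyl member it is a methyl group. Each product is an isothiazole, a five-membered aromatic ring. Its ring atoms run S4, N7, C5, C2, C6 and back to S4, with the chlorophenyl group on C5, the hydrogen on C2 and the changed group on C6. The product of the 2-furyl member is `Clc1ccc(-c2cc(-c3ccco3)sn2)cc1`, and that of the methyl member is `Cc1cc(-c2ccc(Cl)cc2)ns1`.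

A gap is called only where it is larger than 1.0 kcal/mol; one set of geometries, from B3LYP-D3(BJ)/def2-SVP, serves both levels; every barrier below is an electronic energy in the gas phase; either member's barrier starts from the separated molecules.

At B3LYP-D3(BJ)/def2-SVP one finds a barrier of 6.1 kcal/mol for the 2-furyl member and of 7.8 kcal/mol for the methyl member, a gap of 1.7 kcal/mol with the 2-furyl member as the lower.

At B3LYP-D3(BJ)/def2-TZVP, the 2-furyl member has a barrier of 8.7 kcal/mol and the methyl member one of 10.0 kcal/mol, a gap of 1.3 kcal/mol with the 2-furyl member as the lower.

With the change of level the 2-furyl member's barrier moves by +2.6 kcal/mol and the methyl member's by +2.2 kcal/mol; the methyl member's barrier less the 2-furyl member's makes a gap of +1.7 kcal/mol before the change and of +1.3 kcal/mol after, a move of 0.4 kcal/mol.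

Across 312 counted pairs of 247 reactions in this class, the median size of a barrier's move is 2.2 kcal/mol, that of a gap's move 0.2 kcal/mol; 0.6 kcal/mol or less is the move of eight gaps in ten; counted over the 99 pairs whose gap is called at B3LYP-D3(BJ)/def2-SVP: the same order at B3LYP-D3(BJ)/def2-TZVP in 81, the other order in none, too close to call in 18; the count takes in this pair too.

When a further pair of the class is taken up, what the gap is at B3LYP-D3(BJ)/def2-SVP serves as the estimate at B3LYP-D3(BJ)/def2-TZVP, and eight of ten stay within 0.6 kcal/mol of that; against a gap's 0.2 kcal/mol, a barrier's own median move is 2.2 kcal/mol: twice as much or more; how true either level is lies outside these numbers.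

For this pair the gap's move is 0.4 kcal/mol: within the 0.6 kcal/mol that covers eight cases of ten; and the order stands: the lower barrier is the 2-furyl member's at B3LYP-D3(BJ)/def2-SVP and at B3LYP-D3(BJ)/def2-TZVP.

How often such an estimate holds was counted on some computed cases of the class; for further cases it may hold less often.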